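`Fc1ccc(/[CH:4]=[S+:8]/[O-:3])cc1.CS[CH:9]=[CH2:7]>>CS[C@@H:9]1[C@@H:4](c2ccc(F)cc2)[S:8][O:3][CH2:7]1`

`Fc1c(F)c(F)c(/[CH:4]=[S+:8]/[O-:3])c(F)c1F.CS[CH:9]=[CH2:7]>>CS[C@H:9]1[C@H:4](c2c(F)c(F)c(F)c(F)c2F)[S:8][O:3][CH2:7]1`

Read from left to right, both reactions drawn here are of one class: each is a 1,3-dipolar cycloaddition of a sulfine (a thiocarbonyl oxide) to an alkene.

The single change between the two structures lies in the aryl group on C4: the 4-fluorophenyl member has a benzene ring with one fluorine atom, on the ring carbon opposite the one bonded to C4, and the pentafluorophenyl member has fluorine on all five remaining ring carbons. This aryl group sits directly on C4, an atom that gains a bond; its fluorine atoms are attached to ring carbons, none of them to C4 itself. In each member the sulfine is a chain of three atoms: C4, which also bears one hydrogen, is drawn double-bonded to S8, and S8 is singly bonded to O3. S8 carries a formal positive charge and O3 a formal negative charge. The partner is the same in both reactions: methyl vinyl sulfide, an alkene whose C9 bears the methylthio group and one hydrogen and whose C7 is a methylene end. Two bonds form in both reactions: C4-C9 joins the aryl-bearing carbon to the sulfur-bearing alkene carbon, and O3-C7 joins the oxygen to the methylene end. No bond breaks; C4-S8 drops to a single bond and C9-C7 drops to a single bond. Each product is a neutral five-membered ring of C9, C4, S8, O3 and C7, with sulfur and oxygen adjacent, the methylthio group on C9 and the aryl group on the neighbouring C4.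

A gap is called only where it is larger than 1.0 kcal/mol; the numbers compared are electronic energies in the gas phase; the zero of both barriers is the separated molecules; the geometries come from B3LYP-D3(BJ)/def2-SVP for both levels.

The barriers at B3LYP-D3(BJ)/def2-SVP are 9.3 kcal/mol for the 4-fluorophenyl member and 11.0 kcal/mol for the pentafluorophenyl member; between the two lies a gap of 1.7 kcal/mol, the 4-fluorophenyl member being the lower.

At ωB97M-V/def2-TZVP the barrier is 21.2 kcal/mol for the 4-fluorophenyl member and 22.6 kcal/mol for the pentafluorophenyl member; the gap is 1.4 kcal/mol, and the lower barrier is the 4-fluorophenyl member's.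

From B3LYP-D3(BJ)/def2-SVP to ωB97M-V/def2-TZVP the 4-fluorophenyl member's barrier moves by +11.9 kcal/mol and the pentafluorophenyl member's by +11.6 kcal/mol: the gap (the pentafluorophenyl member's barrier less the 4-fluorophenyl member's) goes from +1.7 kcal/mol to +1.4 kcal/mol and so moves by 0.3 kcal/mol.

Among 435 counted pairs that 354 reactions of the class form, the median size of a barrier's move is 11.6 kcal/mol, that of a gap's move 0.7 kcal/mol; 1.1 kcal/mol or less is the move of eight gaps in ten; counted over the 296 pairs whose gap is called at B3LYP-D3(BJ)/def2-SVP: the same order at ωB97M-V/def2-TZVP in 248, the other order in none, too close to call in 48; the count takes in this pair too.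

Where a further pair of the class comes in, carry the gap over from B3LYP-D3(BJ)/def2-SVP to ωB97M-V/def2-TZVP unchanged and allow 1.1 kcal/mol, which covers eight cases of ten; a barrier by itself moves by 11.6 kcal/mol in the median, at least twice as far as a gap (0.7 kcal/mol); how true either level is lies outside these numbers.

The gap of this pair moves by 0.3 kcal/mol, which lies within the 1.1 kcal/mol that covers eight cases of ten; the pair's order holds: the 4-fluorophenyl member has the lower barrier at B3LYP-D3(BJ)/def2-SVP and at ωB97M-V/def2-TZVP.

How often such an estimate holds was counted on some computed cases of the class; for further cases it may hold less often.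

The members are compared by their exo transition states, and the endo ones are left out.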